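Reading the drawing for what sits on the reacting atoms: `Cl[C:7]#[N+:9][O-:3].COC(=O)[C:5]#[C:1]C(F)(F)F>>COC(=O)[c:5]1[o:3][n:9][c:7](Cl)[c:1]1C(F)(F)F`. The step drawn here, read from left to right, is a 1,3-dipolar cycloaddition of a nitrile oxide to an alkyne.

The nitrile oxide is a very small molecule. C7 bears the chlorine and is triple-bonded to N9, and N9 is bonded to O3. As drawn, N9 carries a formal positive charge and O3 a formal negative charge. O3 is a terminal atom, with N9 as its one neighbour, and N9 carries no substituent of its own.

In the alkyne, C1 and C5 are joined by a triple bond, and both carbons are substituted, with hydrogen on neither. C5 bears a methyl ester group, attached through its carbonyl carbon. C1 bears a trifluoromethyl group, attached through the carbon that holds the three fluorines.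

The two ends of the alkyne differ, and so do the two ends of the nitrile oxide, so the pairing has to be read off the labels. Two bonds form: C7-C1 joins the chlorine-bearing carbon to the carbon with the trifluoromethyl group, and O3-C5 joins the oxygen to the carbon with the ester group. At the saddle point the reacting atoms C7, N9, O3, C5 and C1 form a ring of five atoms. C7-N9 and C1-C5 are triple bonds on the left of the arrow and ring bonds on the right.

New in the product is a five-membered ring with oxygen and nitrogen as neighbours, and the formal charges are gone. C5 now bears O3 and the ester group, C1 bears C7 and the trifluoromethyl group, and C7 keeps its chlorine.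

The geometries come from B3LYP-D3(BJ)/def2-SVP; the barriers, electronic energies in the gas phase, count from the separated molecules. This step's barrier is 10.1 kcal/mol at M06-2X/def2-TZVP and 7.1 kcal/mol at ωB97M-V/def2-TZVP: it moves by -3.0 kcal/mol. Eight of ten of the 107 steps of its class computed alike show a move between -3.8 kcal/mol and -1.5 kcal/mol, with a median of -2.9 kcal/mol: this step lies inside that span. In eight of ten or more of these steps the class's median, added to the barrier at M06-2X/def2-TZVP, gave the barrier at ωB97M-V/def2-TZVP to within 1.4 kcal/mol: on a next step of the class computed alike allow for that much. Held against this step: the sum, 7.2 kcal/mol, lies 0.1 kcal/mol from the barrier at ωB97M-V/def2-TZVP, 7.1 kcal/mol: inside the allowance.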